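`CC(C)(C)/[CH:1]=[CH:8]/[CH:3]=[CH2:9].N#C[C:6]#[CH:5]>>CC(C)(C)[C@@H:1]1[CH:8]=[CH:3][CH2:9][C:6](C#N)=[CH:5]1`

`C[Si](C)(C)/[CH:1]=[CH:8]/[CH:3]=[CH2:9].N#C[C:6]#[CH:5]>>C[Si](C)(C)[C@H:1]1[CH:8]=[CH:3][CH2:9][C:6](C#N)=[CH:5]1`

Each of the two reactions drawn here, read from left to right, is a Diels-Alder reaction with an alkyne as the dienophile.

The single change between the two structures is the group on C1: a tert-butyl group in the tert-butyl member, a trimethylsilyl group in the trimethylsilyl member. The tert-butyl group is attached through its quaternary carbon atom, the trimethylsilyl group through its silicon atom, which bears three methyl groups. In each member the diene is a chain of four carbon atoms, C1, C8, C3 and C9, with double bonds C8-C1 and C9-C3, and C9 is an unsubstituted methylene end. The partner in each member is the same alkyne, with a cyano group on C6 and a hydrogen on C5. Two bonds form, C9-C6 and C1-C5, and none breaks outright. C8-C1 drops to a single bond, C9-C3 drops to a single bond, C3-C8 rises to a double bond and C6-C5 drops to a double bond. The changed group thus stands directly on an atom that gains a bond. Each product is a ring of six carbon atoms with its double bonds at C3-C8 and C6-C5, and C9 remains a methylene group, now within the ring.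

The geometries come from B3LYP-D3(BJ)/def2-SVP for both kinds of energy, the harmonic frequencies from the same level; the level B3LYP-D3(BJ)/def2-SVP and the gas phase apply to every barrier here; both members' barriers are counted from the separated molecules; no lower barrier is named where the two lie within 1.0 kcal/mol; the free energies are for 298.15 K, each molecule taken as an ideal gas at 1 atm; from two separated molecules a barrier in free energy also counts the free motion that is lost when the two move as one at the saddle point, which the electronic energy leaves out. In electronic energy the barrier is 14.5 kcal/mol for the tert-butyl member and 13.6 kcal/mol for the trimethylsilyl member; at 0.9 kcal/mol apart the two are too close to call. The barriers in free energy are 27.0 kcal/mol for the tert-butyl member and 25.8 kcal/mol for the trimethylsilyl member: the trimethylsilyl member has the lower barrier, by 1.2 kcal/mol. With the change of the kind of energy the tert-butyl member's barrier moves by +12.5 kcal/mol and the trimethylsilyl member's by +12.2 kcal/mol; taken as the trimethylsilyl member's barrier less the tert-butyl member's, the gap is -0.9 kcal/mol in electronic energy and -1.2 kcal/mol in free energy, a move of 0.3 kcal/mol. Across 97 counted pairs of 133 reactions in this class, barriers move by 12.4 kcal/mol in the median, gaps by 0.3 kcal/mol, each taken without its sign; in eight of ten pairs the gap moves by 0.7 kcal/mol at most; the order that is called in electronic energy, in 62 pairs, stands in free energy in 57, is turned round in none and is too close to call in 5; this pair is among those counted. With a further pair of the class in view, the gap in electronic energy stands for the gap in free energy, give or take 0.7 kcal/mol in eight cases of ten; a barrier by itself moves by 12.4 kcal/mol in the median, at least twice as far as a gap (0.3 kcal/mol); none of these numbers says how accurate the harmonic treatment is. With 0.3 kcal/mol, the move of this pair's gap lies within the allowance of 0.7 kcal/mol; and an order that cannot be called in electronic energy is called in free energy: the lower barrier is the trimethylsilyl member's.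

How often such an estimate holds was counted on some computed cases of the class; for further cases it may hold less often.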